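In `C/[CH:1]=[S+:5]/[O-:6].O=C(C1CC1)[CH:2]=[CH2:4]>>C[C@@H:1]1[S:5][O:6][CH2:4][C@H:2]1C(=O)C1CC1`, C1 carries a methyl group and a hydrogen and is doubly bound to S5, which bears the positive formal charge and is joined to O6 with the negative one. On the other partner, C2 carries the cyclopropyl ketone, and C4 is the methylene end of the alkene. As drawn, from left to right, this step is a 1,3-dipolar cycloaddition of a sulfine (a thiocarbonyl oxide) to an alkene. The new bonds C1-C2 and O6-C4 close a ring of five atoms, while C1-S5 and C2-C4 each drop to a single bond. The transition state is exo, with the ketone's carbonyl group s-trans to the reacting C2-C4 double bond.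

What height of barrier might the structures alone lead one to? The forecaster reasoned that distortion of both partners toward the ring would be the main cost. It thought that the ketone would ease the barrier relative to a plain alkene, and it argued that the stabilised sulfine would work against that easing. The forecaster reasoned that two weaker double-bond components would be traded for a carbon-carbon and a carbon-oxygen single bond. It expected the charge separation of the dipole to vanish, and it expected the weak sulfur-oxygen bond of the product to temper the gain. The forecaster concluded that the step would release energy overall.

What follows is electronic energy at ωB97M-V/def2-TZVP on geometries from B3LYP-D3(BJ)/def2-SVP in the gas phase wherever nothing else is named, with each barrier counted from the separated molecules. The calculation finds a 15.4 kcal/mol barrier in electronic energy above the separated molecules at ωB97M-V/def2-TZVP//B3LYP-D3(BJ)/def2-SVP in the gas phase. On the height of this climb, the blind forecast of 15.0 kcal/mol for the barrier in electronic energy above the separated molecules at ωB97M-V/def2-TZVP//B3LYP-D3(BJ)/def2-SVP in the gas phase lies 0.4 kcal/mol under the calculated value and counts as a hit.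

The same saddle point can be quoted in other kinds of energy. The first step along that ladder brings a 17.3 kcal/mol barrier in electronic energy with zero-point energy above the separated molecules at ωB97M-V/def2-TZVP//B3LYP-D3(BJ)/def2-SVP in the gas phase. The enthalpy of activation is the heat that must be supplied at constant pressure to bring the separated molecules to the saddle point. Its value here is a 16.5 kcal/mol barrier in enthalpy above the separated molecules at ωB97M-V/def2-TZVP//B3LYP-D3(BJ)/def2-SVP in the gas phase. The next rung is a 30.5 kcal/mol barrier in free energy (harmonic, 1 atm) above the separated molecules at ωB97M-V/def2-TZVP//B3LYP-D3(BJ)/def2-SVP in the gas phase. A different treatment of the vibrations gives a 31.0 kcal/mol barrier in free energy (low modes after Grimme, 1 atm) above the separated molecules at ωB97M-V/def2-TZVP//B3LYP-D3(BJ)/def2-SVP in the gas phase. With the other standard state, the calculation arrives at a 28.6 kcal/mol barrier in free energy (harmonic, 1 M) above the separated molecules at ωB97M-V/def2-TZVP//B3LYP-D3(BJ)/def2-SVP in the gas phase. Its counterpart is a 29.1 kcal/mol barrier in free energy (low modes after Grimme, 1 M) above the separated molecules at ωB97M-V/def2-TZVP//B3LYP-D3(BJ)/def2-SVP in the gas phase.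

Other levels can then be applied to the same geometries. The barrier in electronic energy above the separated molecules in the gas phase, always with the saddle point and the minima on both sides as optimised at B3LYP-D3(BJ)/def2-SVP, comes to 4.0 kcal/mol at B3LYP-D3(BJ)/def2-SVP, 7.1 kcal/mol at M06-2X/6-31G(d), 3.5 kcal/mol at PBE0-D3(BJ)/def2-SVP and 15.4 kcal/mol at ωB97M-V/def2-TZVP. Set against B3LYP-D3(BJ)/def2-SVP, M06-2X/6-31G(d)//B3LYP-D3(BJ)/def2-SVP raises the barrier, counted from the separated molecules, by 3.1 kcal/mol, both in electronic energy in the gas phase. Set against B3LYP-D3(BJ)/def2-SVP, PBE0-D3(BJ)/def2-SVP//B3LYP-D3(BJ)/def2-SVP moves the barrier, counted from the separated molecules, by 0.6 kcal/mol, which counts as about the same, both in electronic energy in the gas phase.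

Continuum media come last. Going from the gas phase to a conductor-like polarizable continuum model of acetonitrile at B3LYP-D3(BJ)/def2-SVP, in electronic energy, raises the barrier, counted from the separated molecules, by 3.1 kcal/mol, and going from the gas phase to the SMD (solvation model based on density) continuum model of acetonitrile at B3LYP-D3(BJ)/def2-SVP, in electronic energy, raises the barrier, counted from the separated molecules, by 2.4 kcal/mol. Going from the gas phase to a conductor-like polarizable continuum model of toluene at B3LYP-D3(BJ)/def2-SVP, in electronic energy, raises the barrier, counted from the separated molecules, by 1.6 kcal/mol, and going from the gas phase to the SMD (solvation model based on density) continuum model of toluene at B3LYP-D3(BJ)/def2-SVP, in electronic energy, raises the barrier, counted from the separated molecules, by 1.6 kcal/mol.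

The path ends with a -28.8 kcal/mol reaction energy in electronic energy between the minima at the two ends of the path at ωB97M-V/def2-TZVP//B3LYP-D3(BJ)/def2-SVP in the gas phase. The same two minima also show a -33.8 kcal/mol reaction energy in electronic energy between the minima at the two ends of the path at B3LYP-D3(BJ)/def2-SVP in the gas phase. The separated molecules come to a -34.5 kcal/mol reaction energy in electronic energy between the separate, relaxed molecules of the two sides at ωB97M-V/def2-TZVP//B3LYP-D3(BJ)/def2-SVP in the gas phase. The blind forecast of -28.0 kcal/mol for the reaction energy in electronic energy between the separate, relaxed molecules of the two sides at ωB97M-V/def2-TZVP//B3LYP-D3(BJ)/def2-SVP in the gas phase lies 6.5 kcal/mol over the calculated value.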